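`CC(C)[C:3]#[N+:5][C-:9](C)[CH:2]=[C:8](C)[CH3:10]>>CC(C)/[CH:3]=[N:5]/[C:9](C)=[CH:2]\[C:8](C)=[CH2:10]`

`C[C:8]([CH3:10])=[CH:2][C-:9](C)[N+:5]#[C:3]c1cccc(C#N)c1>>C[C:8](=[CH2:10])/[CH:2]=[C:9](C)\[N:5]=[CH:3]\c1cccc(C#N)c1`

One class holds both reactions shown: taken from left to right as drawn, either one is a [1,6] shift of hydrogen from a methyl group, cis to the dipole on the far carbon of the vinyl group, to the nitrile carbon of a C-vinyl nitrile ylide, giving a 2-azatriene.

The two structures differ in one group, the substituent on C3: an isopropyl group in the isopropyl member, a 3-cyanophenyl group in the 3-cyanophenyl member. On the left-hand side of each reaction stands the nitrile ylide. There C3 carries a triple bond to N5, which bears the positive formal charge, and N5 is joined to C9, which bears the negative formal charge and a methyl group. C9 is bonded to C2, C2 is doubly bonded to C8, and C8 carries a methyl group as well as the methyl carbon C10, which holds H10. On the right-hand side stands an uncharged open chain that ends in a methylene group at C10. In both reactions, H10-C3 is a new bond and H10-C10 is lost. C10-C8 rises to a double bond, C2-C9 rises to a double bond, and C8-C2 drops to a single bond. The triple bond between the nitrile carbon and the nitrogen is a double bond on the right-hand side, and both formal charges are gone. The changed group sits directly on C3 on both sides, an atom whose bonds change. On the left-hand side its only neighbour on C3 is N5; on the right-hand side it shares C3 with the former H10 and N5. The cyano group of the 3-cyanophenyl group stands further off, on the ring.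

Reaction energies are ranked with their signs, the more negative being the lower, and not ranked at 1.0 kcal/mol or less apart; a reaction energy is, for both members, the difference between the reactant and the product, each at its lowest located minimum, left-hand side subtracted from right-hand side; the structures of reactants and products were optimised once, at B3LYP-D3(BJ)/def2-SVP, and both levels use them; only the level changes; the reaction energies stay electronic and in the gas phase. The isopropyl member's reaction energy at M06-2X/def2-TZVP amounts to -25.2 kcal/mol, the 3-cyanophenyl member's to -26.8 kcal/mol; the 3-cyanophenyl member's reaction energy is the lower of the two, by 1.6 kcal/mol. At ωB97M-V/def2-TZVP the reaction energy of the isopropyl member is -26.0 kcal/mol and that of the 3-cyanophenyl member -26.6 kcal/mol; the two differ by 0.6 kcal/mol: too close to call. The 3-cyanophenyl member's reaction energy less the isopropyl member's equals the energy of an exchange on paper, in which the 3-cyanophenyl member's reaction runs forwards and the isopropyl member's backwards. From M06-2X/def2-TZVP to ωB97M-V/def2-TZVP, -0.8 kcal/mol is the shift of the isopropyl member's reaction energy and +0.2 kcal/mol that of the 3-cyanophenyl member's; the difference reads -1.6 kcal/mol at M06-2X/def2-TZVP and -0.6 kcal/mol at ωB97M-V/def2-TZVP and so changes by 1.0 kcal/mol. The count for this class covers 123 pairs built from 113 reactions: a reaction energy shifts by 1.0 kcal/mol in the median, a difference by 0.4 kcal/mol (sizes only); eight in ten differences change by 0.6 kcal/mol at most; a lower member can be named at M06-2X/def2-TZVP in 85 pairs: at ωB97M-V/def2-TZVP the same member is lower in 70, the other in none, and the call is too close in 15; this pair is one of the pairs counted for the class. On a further pair from this class, the difference at M06-2X/def2-TZVP serves as the estimate at ωB97M-V/def2-TZVP, to within 0.6 kcal/mol eight times out of ten; of the 85 ranked pairs the ranking survives in 70; a difference changes by 0.4 kcal/mol in the median, a reaction energy on its own shifts by 1.0 kcal/mol: at least twice as much; the accuracy of either level is not what these counts test. The rule, applied to this pair, misses by 1.0 kcal/mol, outside the 0.6 kcal/mol allowed; at M06-2X/def2-TZVP the lower reaction energy belongs to the 3-cyanophenyl member; at ωB97M-V/def2-TZVP the call is too close.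

How often such an estimate holds was counted on some computed cases of the class; for further cases it may hold less often.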